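Start with the drawing: `[H]/N=[CH:9]/[N:5](C)[CH:8]=O>>C[N:5]=[C:9]=N.O=[CH2:8]`. I read it the way I read any scheme, group by group. N5 carries a methyl group and a formyl group, and the formyl carbon is C8, which holds an oxygen and a hydrogen of its own. The third neighbour of N5 is C9. That carbon holds the hydrogen H9 and a double bond to a nitrogen bearing one hydrogen.

Now the bookkeeping. C8-H9 forms, C9-H9 breaks and N5-C8 breaks, while N5-C9 rises to a double bond. H9 thus travels from C9 to C8, and one molecule splits into two: the formyl carbon leaves as `[CH2:8]=O` with two hydrogens on it, and the rest stays together as `C[N:5]=[C:9]=N`. The methyl group stays on N5, and the oxygen stays on C8. Every atom of the starting material is accounted for in the two products.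

At the saddle point the reacting atoms H9, C9, N5 and C8 form a ring of four atoms. That saddle point and the minima on both sides were optimised at B3LYP-D3(BJ)/def2-SVP, and every other level here is a single point on those structures.

How high is the barrier for this shift? What is the reaction energy? How far do these figures differ from one level to the next?

For energies, the level is B3LYP-D3(BJ)/def2-SVP in the gas phase and the energies are given in electronic energy, unless something else is named; a barrier is counted from the minimum at the reactant end of the path. The step has an 83.2 kcal/mol barrier in electronic energy above the minimum at the reactant end of the path at B3LYP-D3(BJ)/def2-SVP in the gas phase. Beside it stands a reaction energy in electronic energy between the minima at the two ends of the path at B3LYP-D3(BJ)/def2-SVP in the gas phase that comes to 39.2 kcal/mol.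

What happens with the dispersion term left out of the energy? On the same geometries, the step has an 82.7 kcal/mol barrier in electronic energy above the minimum at the reactant end of the path at B3LYP/def2-SVP//B3LYP-D3(BJ)/def2-SVP in the gas phase. Next comes a reaction energy in electronic energy between the minima at the two ends of the path at B3LYP/def2-SVP//B3LYP-D3(BJ)/def2-SVP in the gas phase that comes to 37.7 kcal/mol. At B3LYP-D3(BJ)/def2-SVP, in electronic energy, the D3(BJ) dispersion term moves the barrier, counted from the minimum at the reactant end of the path, by 0.5 kcal/mol, which counts as about the same.

The remaining single point changes both the functional and the basis set. On the structures already in hand, the step has an 87.9 kcal/mol barrier in electronic energy above the minimum at the reactant end of the path at M06-2X/def2-TZVP//B3LYP-D3(BJ)/def2-SVP in the gas phase. The figure for the two ends is a reaction energy in electronic energy between the minima at the two ends of the path at M06-2X/def2-TZVP//B3LYP-D3(BJ)/def2-SVP in the gas phase that comes to 38.3 kcal/mol. Set against B3LYP-D3(BJ)/def2-SVP, M06-2X/def2-TZVP//B3LYP-D3(BJ)/def2-SVP raises the barrier, counted from the minimum at the reactant end of the path, by 4.8 kcal/mol, both in electronic energy in the gas phase.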